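Read the structures in `CC(C)[S:2][O:3][CH2:6][C:8]#[C:5]c1ccccc1>>CC(C)[S@@:2](=[O:3])[C:5](c1ccccc1)=[C:8]=[CH2:6]` from the sulfur end. S2 bears an isopropyl group and is bonded to O3; O3 is bonded to the methylene carbon C6; C6 is joined to C8, one end of a triple bond to C5; and C5 bears the phenyl group. Between the two sides, C5-S2 forms and C6-O3 breaks. C5-C8 is a triple bond on the left and a double bond on the right, while C8-C6 and O3-S2 are each single on the left and double on the right.

As drawn, from left to right, this step is a [2,3]-sigmatropic rearrangement of a propargylic sulfenate to an allenyl sulfoxide.

The saddle point of this step and the minima on both sides were optimised at B3LYP-D3(BJ)/def2-SVP, and at that saddle point the reacting atoms form a ring of five atoms. Each further level in this discussion is a single point on those geometries. What stays open is a matter of numbers. How far does the barrier differ from level to level? How high is it at each level? And on which side of zero does the reaction energy lie at each?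

The setting, unless another is named: electronic energy, B3LYP-D3(BJ)/def2-SVP, the gas phase, with a barrier measured from the reactant at its lowest located minimum.

Two levels change the basis set alone. Here, with B3LYP-D3(BJ)/def2-SVP as the reference, B3LYP-D3(BJ)/6-31G(d)//B3LYP-D3(BJ)/def2-SVP gives a barrier, counted from the reactant at its lowest located minimum, that is 1.3 kcal/mol lower, in electronic energy in the gas phase. Next, with B3LYP-D3(BJ)/def2-SVP as the reference, B3LYP-D3(BJ)/def2-TZVP//B3LYP-D3(BJ)/def2-SVP gives a barrier, counted from the reactant at its lowest located minimum, that is 4.5 kcal/mol lower, in electronic energy in the gas phase. The remaining three levels use another functional, and two of them another basis set as well. For the first of these, with B3LYP-D3(BJ)/def2-SVP as the reference, M06-2X/6-31G(d)//B3LYP-D3(BJ)/def2-SVP gives a barrier, counted from the reactant at its lowest located minimum, that is 6.0 kcal/mol higher, in electronic energy in the gas phase. For the second, with B3LYP-D3(BJ)/def2-SVP as the reference, PBE0-D3(BJ)/def2-SVP//B3LYP-D3(BJ)/def2-SVP moves the barrier, counted from the reactant at its lowest located minimum, by no more than 0.2 kcal/mol, in electronic energy in the gas phase: the two values count as about the same. For the third, with B3LYP-D3(BJ)/def2-SVP as the reference, ωB97X-D/def2-TZVP//B3LYP-D3(BJ)/def2-SVP gives a barrier, counted from the reactant at its lowest located minimum, that is 1.3 kcal/mol higher, in electronic energy in the gas phase.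

Now the barriers themselves, in that order of levels, beginning at the geometry's own level. The barrier in electronic energy above the reactant at its lowest located minimum in the gas phase, always with the saddle point and the minima on both sides as optimised at B3LYP-D3(BJ)/def2-SVP, comes to 21.7 kcal/mol at B3LYP-D3(BJ)/def2-SVP, 20.4 kcal/mol at B3LYP-D3(BJ)/6-31G(d), 17.2 kcal/mol at B3LYP-D3(BJ)/def2-TZVP, 27.7 kcal/mol at M06-2X/6-31G(d), 21.9 kcal/mol at PBE0-D3(BJ)/def2-SVP and 23.0 kcal/mol at ωB97X-D/def2-TZVP.

The end points of the step remain, the reactant on one side and the sulfoxide on the other. For these two minima, the calculation gives a reaction energy of 5.8 kcal/mol between the reactant and the product, each at its lowest located minimum, in electronic energy at B3LYP-D3(BJ)/def2-SVP in the gas phase. Beside it stand a reaction energy of 3.7 kcal/mol between the reactant and the product, each at its lowest located minimum, in electronic energy at B3LYP-D3(BJ)/6-31G(d)//B3LYP-D3(BJ)/def2-SVP in the gas phase and a reaction energy of -5.3 kcal/mol between the reactant and the product, each at its lowest located minimum, in electronic energy at B3LYP-D3(BJ)/def2-TZVP//B3LYP-D3(BJ)/def2-SVP in the gas phase. The levels with another functional give a reaction energy of 9.7 kcal/mol between the reactant and the product, each at its lowest located minimum, in electronic energy at M06-2X/6-31G(d)//B3LYP-D3(BJ)/def2-SVP in the gas phase and a reaction energy of 4.5 kcal/mol between the reactant and the product, each at its lowest located minimum, in electronic energy at PBE0-D3(BJ)/def2-SVP//B3LYP-D3(BJ)/def2-SVP in the gas phase. Last comes a reaction energy of -3.2 kcal/mol between the reactant and the product, each at its lowest located minimum, in electronic energy at ωB97X-D/def2-TZVP//B3LYP-D3(BJ)/def2-SVP in the gas phase.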